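A: Let us read the two drawings. The methyl member is `C[CH:2](O[C:3](=O)[OH:6])[CH:5]=O`, the hydrogen member `O=[C:3](O[CH2:2][CH:5]=O)[OH:6]`. In each, C2 carries the formyl carbon C5 and an oxygen that ties it to the carbonate carbon C3. C3 bears the hydroxyl oxygen O6.

B: And the products?

A: For the methyl member `C[CH:2]1O[C:3]1=O` and `O=[CH:5][OH:6]`. C2-C3 forms and C5-O6 forms. C2-C5 breaks and C3-O6 breaks. The reacting atoms make a ring of four atoms at the transition state.

B: Where does the varied group sit?

A: Directly on C2, an atom that takes part in one breaking bond and one forming bond. One member has a methyl group there, the other a hydrogen.

B: What would one expect from that alone?

A: The forecaster reasoned that C2 would become short of electron density at the saddle point. It thought the formyl fragment would take density with it toward O6. A methyl group on C2 should then feed density to that carbon and bring the barrier down. The forecaster also thought a further substituent on the small ring would help somewhat. Against that, it reasoned that the methyl group would take up room around C2. The forecaster judged the electronic effect to outweigh this, and it expected the methyl member to have the lower barrier by a small gap.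

B: The conventions, please, ahead of any energy.

A: For the energies, barriers are counted from the reactant as the data set optimised it on its own; unless something else is named they are given in electronic energy, in the gas phase, at B3LYP-D3/TZVP. The energies are the RGD1 data set's own, at B3LYP-D3/TZVP; the set assigned each saddle point to its reaction with a trained classifier and reports no path followed from any of them at a DFT level; bond orders and charges are ours, at B3LYP-D3(BJ)/def2-SVP on the data set's geometries.

B: Which member, then?

A: The blind forecast that the methyl member would have the lower barrier holds: the barrier in electronic energy at B3LYP-D3/TZVP in the gas phase (above the reactant as the data set optimised it on its own) for the methyl member, 94.6 kcal/mol, is lower than that for the hydrogen member, 96.1 kcal/mol.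

B: And the size of the gap?

A: On the difference between the two: the blind forecast of 3.0 kcal/mol for the gap by which the methyl member would lie below the other, both barriers taken in electronic energy at B3LYP-D3/TZVP in the gas phase (above the reactant as the data set optimised it on its own), came out 1.5 kcal/mol too large, which counts as a hit. From one member to the other, the barrier in electronic energy at B3LYP-D3/TZVP in the gas phase (above the reactant as the data set optimised it on its own) of the methyl member lies 1.5 kcal/mol below that of the hydrogen member.

B: Now the saddle points themselves. What do your words mean there?

A: In what comes next, by bond order is meant the Wiberg bond order in the IAO basis, by charge the IAO charge, at B3LYP-D3(BJ)/def2-SVP on the data set's geometries.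

B: The group stands on C2. I would ask about C2-C5 and C2-C3.

A: In the calculation, at the transition state of the methyl member, C2-C5 is further along than C2-C3. For the two bonds at O6, C3-O6 and C5-O6 are about equally far along at the transition state of the methyl member.

B: And with hydrogen on C2?

A: There at the transition state of the hydrogen member, C2-C5 is further along than C5-O6, and C2-C3, C5-O6 and C3-O6 are about equally far along at the transition state of the hydrogen member.

B: Set the members side by side.

A: Bond by bond and atom by atom, the two members are about the same in the share of its change in bond order that C2-C3 has made, the share of its change in bond order that C5-O6 has made, the share of its change in bond order that C2-C5 has made, the share of its change in bond order that C3-O6 has made, the charge on C5, the charge on O6 and the charge on C3, all at the transition state. As to position, the transition state is central in both members.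

B: What differs, then?

A: The atom that bears the group: the charge on C2 at the transition state of the hydrogen member, -0.23 e, is more negative than that at the transition state of the methyl member, -0.08 e. These charges do not bear out the forecaster's guess that C2 would be short of electron density and would gain density from the methyl group.

B: And the product side?

A: For the two product molecules against the reactant, the reaction energy in electronic energy at B3LYP-D3/TZVP in the gas phase (between the molecules of the two sides, each as the data set optimised it on its own) for the methyl member, 35.6 kcal/mol, is lower than that for the hydrogen member, 38.3 kcal/mol.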